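Notes to self. The ring of reacting atoms at the saddle point of `Cl[C:6](=[CH2:1])[CH:8]=[O:3].CCO[CH:9]=[C:4](C)C>>CCO[C@@H:9]1[O:3][CH:8]=[C:6](Cl)[CH2:1][C:4]1(C)C` has six members: C1, C6, C8, O3, C9 and C4. As drawn, from left to right, this step is a hetero-Diels-Alder reaction of a heterodiene with an alkene. Reading the left side: `[CH2:1]=[C:6](Cl)[CH:8]=[O:3]` carries its chlorine on C6, with the methylene end C1 on one side and the aldehyde carbon C8, double-bonded to O3, on the other. Its partner `CCO[CH:9]=[C:4](C)C` has the ethoxy group on C9 and two methyl groups on C4. Reading the right side: C1-C4 and O3-C9 are the two new bonds. C6-C8 rises to a double bond. C1-C6 drops to a single bond, C8-O3 drops to a single bond, and C4-C9 drops to a single bond. The saddle point is endo, with ethoxy as the reference group.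

The saddle point and the minima on both sides were optimised at B3LYP-D3(BJ)/def2-SVP in the gas phase; every other level here is a single point on those geometries. So what does the barrier come to at each level, what does the reaction energy come to, and by how much does each barrier differ from the one at the geometry's own level?

Energies are given in electronic energy at B3LYP-D3(BJ)/def2-SVP in the gas phase and a barrier is counted from the separated molecules, unless something else is named.

Start from the geometry's own level, the reference for every shift further down. The climb to the saddle point comes out as a barrier of 7.5 kcal/mol in electronic energy above the separated molecules at B3LYP-D3(BJ)/def2-SVP in the gas phase. Swapping only the basis set gives a barrier of 7.4 kcal/mol in electronic energy above the separated molecules at B3LYP-D3(BJ)/6-31G(d)//B3LYP-D3(BJ)/def2-SVP in the gas phase. A second swap of basis set brings a barrier of 11.8 kcal/mol in electronic energy above the separated molecules at B3LYP-D3(BJ)/def2-TZVP//B3LYP-D3(BJ)/def2-SVP in the gas phase. Keeping that basis set and changing to another functional, the calculation arrives at a barrier of 9.0 kcal/mol in electronic energy above the separated molecules at PBE0-D3(BJ)/def2-TZVP//B3LYP-D3(BJ)/def2-SVP in the gas phase. Two levels remain, each with its own functional and basis set. One of them has a barrier of 10.1 kcal/mol in electronic energy above the separated molecules at M06-2X/6-31G(d)//B3LYP-D3(BJ)/def2-SVP in the gas phase. The final one has a barrier of 12.0 kcal/mol in electronic energy above the separated molecules at ωB97X-D/6-311+G(d,p)//B3LYP-D3(BJ)/def2-SVP in the gas phase.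

Now the other end of the step. For the product `CCO[C@@H]1OC=C(Cl)CC1(C)C`, the starting value is a -36.2 kcal/mol reaction energy in electronic energy between the separate, relaxed molecules of the two sides at B3LYP-D3(BJ)/def2-SVP in the gas phase. The two swaps of basis set bring a -35.8 kcal/mol reaction energy in electronic energy between the separate, relaxed molecules of the two sides at B3LYP-D3(BJ)/6-31G(d)//B3LYP-D3(BJ)/def2-SVP in the gas phase and a -28.8 kcal/mol reaction energy in electronic energy between the separate, relaxed molecules of the two sides at B3LYP-D3(BJ)/def2-TZVP//B3LYP-D3(BJ)/def2-SVP in the gas phase. The remaining three levels come to a -38.9 kcal/mol reaction energy in electronic energy between the separate, relaxed molecules of the two sides at PBE0-D3(BJ)/def2-TZVP//B3LYP-D3(BJ)/def2-SVP in the gas phase, a -43.7 kcal/mol reaction energy in electronic energy between the separate, relaxed molecules of the two sides at M06-2X/6-31G(d)//B3LYP-D3(BJ)/def2-SVP in the gas phase and a -36.5 kcal/mol reaction energy in electronic energy between the separate, relaxed molecules of the two sides at ωB97X-D/6-311+G(d,p)//B3LYP-D3(BJ)/def2-SVP in the gas phase.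

Back to the barriers, each level against the geometry's own, in the same sequence. Set against B3LYP-D3(BJ)/def2-SVP, B3LYP-D3(BJ)/6-31G(d)//B3LYP-D3(BJ)/def2-SVP moves the barrier, counted from the separated molecules, by 0.1 kcal/mol: the two values count as about the same; both barriers are in electronic energy in the gas phase. For the second swap of basis set, set against B3LYP-D3(BJ)/def2-SVP, B3LYP-D3(BJ)/def2-TZVP//B3LYP-D3(BJ)/def2-SVP raises the barrier, counted from the separated molecules, by 4.3 kcal/mol; both barriers are in electronic energy in the gas phase. With the other functional on that basis set, set against B3LYP-D3(BJ)/def2-SVP, PBE0-D3(BJ)/def2-TZVP//B3LYP-D3(BJ)/def2-SVP raises the barrier, counted from the separated molecules, by 1.5 kcal/mol; both barriers are in electronic energy in the gas phase. Then the two remaining levels, one at a time. For the first of them, set against B3LYP-D3(BJ)/def2-SVP, M06-2X/6-31G(d)//B3LYP-D3(BJ)/def2-SVP raises the barrier, counted from the separated molecules, by 2.6 kcal/mol; both barriers are in electronic energy in the gas phase. And for the final one, set against B3LYP-D3(BJ)/def2-SVP, ωB97X-D/6-311+G(d,p)//B3LYP-D3(BJ)/def2-SVP raises the barrier, counted from the separated molecules, by 4.5 kcal/mol; both barriers are in electronic energy in the gas phase.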